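As drawn, `Br/[CH:9]=[CH:8]\[O:4][CH2:2][CH:7]=[CH2:1]` is an allyl vinyl ether. O4 links the methylene C2 of the allyl part to C8 of the vinyl part, and the bromine sits on C9, the outer vinyl carbon. C1 is the unsubstituted end of the allyl double bond.

Which bonds must change? C9-C1 forms and O4-C2 breaks. C8-O4 rises to a double bond, as does C2-C7, while C9-C8 drops to a single bond and C7-C1 drops to a single bond. The product `Br[C@@H:9]([CH2:1][CH:7]=[CH2:2])[CH:8]=[O:4]` is an aldehyde with the bromine on the carbon next to the carbonyl group. At the transition state the reacting atoms form a ring of six atoms, in the boat shape.

How much energy should the step release? The forecaster reasoned that trading an ether linkage and an alkene for a carbonyl group should release a good deal of energy. It thought that the bromine donates somewhat into the vinyl double bond, so that losing this should trim the release relative to the unsubstituted ether.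

How high should the climb be? The forecaster expected the boat to lie above the chair, since it pictured eclipsing between the two fragments. It reasoned that the bromine at the bond-forming carbon would add to the cost in the boat.

Before any energy, the convention: barriers are counted from the reactant at its lowest located minimum; unless something else is named they are given in electronic energy, in the gas phase, at ωB97M-V/def2-TZVP//B3LYP-D3(BJ)/def2-SVP. For the saddle point the calculation finds a 36.4 kcal/mol barrier in electronic energy above the reactant at its lowest located minimum at ωB97M-V/def2-TZVP//B3LYP-D3(BJ)/def2-SVP in the gas phase. The blind forecast of 35.0 kcal/mol for the barrier in electronic energy above the reactant at its lowest located minimum at ωB97M-V/def2-TZVP//B3LYP-D3(BJ)/def2-SVP in the gas phase lies 1.4 kcal/mol under the calculated value and counts as a hit. On the energy of the reaction, the blind forecast of -15.0 kcal/mol for the reaction energy in electronic energy between the separate, relaxed molecules of the two sides at ωB97M-V/def2-TZVP//B3LYP-D3(BJ)/def2-SVP in the gas phase lies 5.0 kcal/mol over the calculated value.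

What does the zero-point energy do? Going from electronic energy to electronic energy with zero-point energy at B3LYP-D3(BJ)/def2-SVP in the gas phase lowers the barrier, counted from the reactant at its lowest located minimum, by 1.5 kcal/mol.

The enthalpy of activation is the difference in enthalpy between saddle point and reactant, that is, electronic energy plus zero-point and thermal terms. Here, going from electronic energy to enthalpy at B3LYP-D3(BJ)/def2-SVP in the gas phase lowers the barrier, counted from the reactant at its lowest located minimum, by 1.9 kcal/mol.

What of the free energy? The harmonic treatment yields a 36.7 kcal/mol barrier in free energy (harmonic, 1 atm) above the reactant at its lowest located minimum at ωB97M-V/def2-TZVP//B3LYP-D3(BJ)/def2-SVP in the gas phase. With the other treatment of the low modes comes a 35.9 kcal/mol barrier in free energy (low modes after Grimme, 1 atm) above the reactant at its lowest located minimum at ωB97M-V/def2-TZVP//B3LYP-D3(BJ)/def2-SVP in the gas phase. Changing the standard state leaves a 35.9 kcal/mol barrier in free energy (low modes after Grimme, 1 M) above the reactant at its lowest located minimum at ωB97M-V/def2-TZVP//B3LYP-D3(BJ)/def2-SVP in the gas phase.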